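In `[CH:8]#[N+:5][CH2-:2].CO/[CH:9]=[CH:7]/C>>CO[C@H:9]1[CH:8]=[N:5][CH2:2][C@@H:7]1C`, what has to happen to the bonds, and how far does the barrier of this step depend on the calculation behind it?

As drawn, from left to right, this step is a 1,3-dipolar cycloaddition of a nitrile ylide to an alkene.

Two new bonds have to be made, C8-C9 and C2-C7. C9-C7 drops to a single bond. In the same step the carbon-nitrogen triple bond of the ylide becomes a double bond. No bond breaks outright.

Start with the partner of three heavy atoms, `[CH:8]#[N+:5][CH2-:2]`. Its chain runs C8, N5, C2. C8 is the terminal carbon; it bears one hydrogen and is triply bonded to the central nitrogen. N5 carries the formal positive charge and bears no hydrogen. C2, the methylene end, carries the formal negative charge and two hydrogens. The two ends of the chain, C8 and C2, take up the new bonds, and N5 in the middle takes up none.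

The other partner, `CO/[CH:9]=[CH:7]/C`, is a neutral alkene with two different ends. C9 bears a hydrogen and a methoxy group, attached through its oxygen. C7 bears a hydrogen and a methyl group. As drawn, the methoxy and methyl groups stand trans across C9-C7. The labels fix the pairing of the ends: C8 meets the methoxy-bearing C9, and the methylene end C2 meets the methyl-bearing C7.

The product, `CO[C@H:9]1[CH:8]=[N:5][CH2:2][C@@H:7]1C`, is neutral. What is new in it is a five-membered ring of C9, C8, N5, C2 and C7, which holds the carbon-nitrogen double bond. C9 and C7 are now stereocentres, with the methoxy group on C9 and the methyl group on C7.

Both barriers are electronic energies in the gas phase, counted from the separated molecules, on geometries from B3LYP-D3(BJ)/def2-SVP.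

Between M06-2X/def2-TZVP and ωB97M-V/def2-TZVP this step's barrier moves by -0.3 kcal/mol: from 13.1 kcal/mol to 12.8 kcal/mol.

The 102 steps of its class computed alike show -0.2 kcal/mol in the median for that change, eight of ten between -0.5 kcal/mol and +0.1 kcal/mol: this step lies inside that span.

Between M06-2X/def2-TZVP and ωB97M-V/def2-TZVP the class's median move is small, -0.2 kcal/mol: on a next step of this class computed alike it is the allowance that counts: 0.3 kcal/mol around the barrier at M06-2X/def2-TZVP with the median added, as in eight of ten or more of these steps.

This step's own sum, 12.9 kcal/mol, misses its barrier at ωB97M-V/def2-TZVP by 0.1 kcal/mol: within the allowance.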